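Which bonds have to be made and broken, label by label, in `C[C@H:3]1[O:5][C:9](=O)[CH2:1][CH:2]=[C:4]1c1cccc(C#N)c1>>C/[CH:3]=[C:4](\c1cccc(C#N)c1)[CH:2]=[CH2:1].O=[C:9]=[O:5]`?

The step drawn here, read from left to right, is a retro-hetero-Diels-Alder loss of carbon dioxide from a 3,6-dihydro-2-pyranone to a diene.

What is the reactant? It is a six-membered cyclic ester, its ring running through C3, O5, C9, C1, C2 and C4 and back to C3. O5 is the ring oxygen, and C9 is the ester carbon, which also bears a carbonyl oxygen outside the ring. C1 is a methylene group between C9 and C2. C2 bears one hydrogen and is joined to C4 by the ring's carbon-carbon double bond. C4 bears a phenyl ring with a cyano group meta to the point of attachment. C3 bears a methyl group and one hydrogen, and it is a stereocentre, drawn with a single configuration.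

Which bonds are lost? Two ring bonds break: C1-C9 and C3-O5. The ring bond O5-C9 lies between them, so C9 and O5 leave the ring as one unit with the carbonyl oxygen.

Which bonds are made? As drawn, no pair of atoms that stands apart in the reactant becomes bonded. The remaining changes are changes of order between atoms already joined. O5-C9 rises to a double bond. C1-C2 rises to a double bond, and so does C4-C3. C2-C4 drops to a single bond.

What is new in the products? The ring is gone. Carbon dioxide now carries C9 with its two oxygens. The open chain is a diene in which C1 is a terminal methylene group. C3 is no longer a stereocentre, and as drawn its methyl group stands cis to the aryl group on C4.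

In this class one molecule passes through the saddle point; level, geometries and harmonic frequencies: B3LYP-D3(BJ)/def2-SVP, gas phase; both barriers count from the reactant at its lowest located minimum.

Zero-point energy is what a molecule's vibrations keep at absolute zero; a barrier takes in its change from starting point to saddle point.

37.1 kcal/mol in electronic energy, 34.5 kcal/mol with zero-point energy: a correction of -2.6 kcal/mol.

491 reactions of the class are counted: their median correction is -2.5 kcal/mol, and four of five run from -2.8 kcal/mol to -2.1 kcal/mol.

Taking 2.5 kcal/mol off the electronic barrier of each of these reactions gave the one with zero-point energy to within 0.4 kcal/mol in at least four cases in five: the margin to keep.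

What the median correction gives here, 34.6 kcal/mol, misses the computed 34.5 kcal/mol by 0.1 kcal/mol: inside the margin.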